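`N#CC[C:3]#[N+:1][S-:7].C[C:8](C)=[CH:4]c1ncco1`

The two reactions differ at one position. Both use the alkene `C[C:8](C)=[CH:4]c1ncco1`, in which C8 carries two methyl groups and C4 carries an oxazole ring and one hydrogen. The other reactant is a nitrile sulfide, with C3 joined to N1 and N1 joined to S7. C3 bears a cyanomethyl group in `N#CC[C:3]#[N+:1][S-:7]` and a hydrogen in `[CH:3]#[N+:1][S-:7]`. The cyanomethyl group is attached through its methylene carbon, and its cyano group stands one atom further out. Two bonds form in each reaction, C3-C8 and S7-C4, while C8-C4 drops to a single bond and C3-N1 drops to a double bond. Each product, `CC1(C)C(CC#N)=NS[C@@H]1c1ncco1` and `CC1(C)C=NS[C@@H]1c1ncco1`, holds a five-membered ring. The varied group thus sits directly on an atom that gains a bond, and that bond ends on the carbon with the two methyl groups.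

From the structures, the forecaster reasoned that a hydrogen on C3 would leave the approach to C8 nearly open. A cyanomethyl group would have to sit next to the two methyl groups, and that repulsion should raise the barrier of its member. The forecaster thought that the hydrogen-bearing reactant would be the least stabilized form of the reactive partner, and that a cyanomethyl group would lower the ground state a little. It argued that the cyanomethyl group would also draw density from C3 and help slightly. It expected that gain to stay small because the oxazole ring at C4 would pull density from the alkene. The forecaster concluded that the hydrogen member would have the lower barrier, and it guessed a figure for the gap.

Energies are given in electronic energy at ωB97M-V/def2-TZVP//B3LYP-D3(BJ)/def2-SVP in the gas phase, unless something else is named, and a barrier is counted from the separated molecules. The blind forecast that the hydrogen member would have the lower barrier does not hold: the barrier in electronic energy above the separated molecules at ωB97M-V/def2-TZVP//B3LYP-D3(BJ)/def2-SVP in the gas phase for the hydrogen member, 11.4 kcal/mol, is higher than that for the cyanomethyl member, 9.1 kcal/mol. On the size of the separation, the blind forecast of 2.0 kcal/mol for the gap by which the hydrogen member would lie below the other, both barriers taken in electronic energy above the separated molecules at ωB97M-V/def2-TZVP//B3LYP-D3(BJ)/def2-SVP in the gas phase, came out 4.3 kcal/mol too large. In the calculation, the barrier in electronic energy above the separated molecules at ωB97M-V/def2-TZVP//B3LYP-D3(BJ)/def2-SVP in the gas phase of the cyanomethyl member lies 2.3 kcal/mol below that of the hydrogen member.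

What does each member's transition state look like around the new bonds? The bonds to ask about are C3-C8, on the atom with the varied group, and then S7-C4, at the other end of the new ring. The bond orders are of Wiberg's kind, in the IAO basis and the charges are IAO charges, at B3LYP-D3(BJ)/def2-SVP. The transition state is early in both members. The two members are about the same in the share of its change in bond order that C3-C8 has made, the share of its change in bond order that S7-C4 has made, the charge on C8 and the charge on C4, all at the transition state. At the carbon that carries the varied group, the charge on C3 at the transition state of the cyanomethyl member, 0.09 e, is more positive than that at the transition state of the hydrogen member, -0.04 e. At the sulfur terminus stand 0.03 e on S7 at the transition state of the cyanomethyl member and 0.01 e on S7 at the transition state of the hydrogen member. For the end of the step, the reaction energy in electronic energy between the separate, relaxed molecules of the two sides at ωB97M-V/def2-TZVP//B3LYP-D3(BJ)/def2-SVP in the gas phase for the hydrogen member, -48.2 kcal/mol, is higher than that for the cyanomethyl member, -54.2 kcal/mol. Finally, the barrier in electronic energy above the separated molecules at B3LYP-D3(BJ)/def2-SVP in the gas phase for the cyanomethyl member, 3.4 kcal/mol, is lower than that for the hydrogen member, 5.7 kcal/mol.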